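Reading the drawing before anything else. The dipole `Cl[C:3]#[N+:9][N-:4]c1ccccc1` has a chlorine on C3 and a phenyl ring on N4, with N9 between them. The alkene `C[CH:7]=[CH2:8]` carries a methyl group on C7, while C8 is a plain methylene end. Two bonds form: C3-C8 forms and N4-C7 forms. The product `C[C@@H]1CC(Cl)=NN1c1ccccc1` is a five-membered ring with the methyl-bearing carbon next to the nitrogen that holds the phenyl.

What would one say with no computer at hand? The forecaster reasoned that this kind of dipole is reactive and that the climb with a simple alkene should stay in a middling range. It thought that propene offers no strong electronic help. The chlorine was expected to make the dipole somewhat keener for this alkene. The forecaster argued that the phenyl group stabilises the reactant, which should push the climb up a bit and should also trim the energy released. For the reaction energy, the forecaster pictured two pi bonds traded for two sigma bonds in a relaxed ring, so a strongly negative value was expected.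

Convention for these notes: energies are given in electronic energy at ωB97M-V/def2-TZVP//B3LYP-D3(BJ)/def2-SVP in the gas phase, unless something else is named, and a barrier is counted from the separated molecules. The saddle point then shows a barrier in electronic energy above the separated molecules at ωB97M-V/def2-TZVP//B3LYP-D3(BJ)/def2-SVP in the gas phase that comes to 3.4 kcal/mol. On the height of the climb, the blind forecast of 13.0 kcal/mol for the barrier in electronic energy above the separated molecules at ωB97M-V/def2-TZVP//B3LYP-D3(BJ)/def2-SVP in the gas phase was 9.6 kcal/mol too high. The ring closure comes with a reaction energy of -77.1 kcal/mol in electronic energy between the separate, relaxed molecules of the two sides at ωB97M-V/def2-TZVP//B3LYP-D3(BJ)/def2-SVP in the gas phase. The blind forecast of -46.0 kcal/mol for the reaction energy in electronic energy between the separate, relaxed molecules of the two sides at ωB97M-V/def2-TZVP//B3LYP-D3(BJ)/def2-SVP in the gas phase was 31.1 kcal/mol too high.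

Now the kinds of energy. For the zero-point step, going from electronic energy to electronic energy with zero-point energy at B3LYP-D3(BJ)/def2-SVP in the gas phase moves the barrier, counted from the separated molecules, by 0.8 kcal/mol, which counts as about the same. For the thermal step, going from electronic energy to enthalpy at B3LYP-D3(BJ)/def2-SVP in the gas phase moves the barrier, counted from the separated molecules, by 0.5 kcal/mol, which counts as about the same. With the harmonic free energy, going from electronic energy to free energy (harmonic, 1 atm) at B3LYP-D3(BJ)/def2-SVP in the gas phase raises the barrier, counted from the separated molecules, by 12.3 kcal/mol. Treating the low modes separately, the calculation has a barrier in free energy (low modes after Grimme, 1 atm) above the separated molecules at ωB97M-V/def2-TZVP//B3LYP-D3(BJ)/def2-SVP in the gas phase that comes to 16.7 kcal/mol. The standard state of a free energy for dissolved species is a fixed reference concentration for every species, in place of the reference pressure used for a gas. With that change of reference I note a barrier in free energy (low modes after Grimme, 1 M) above the separated molecules at ωB97M-V/def2-TZVP//B3LYP-D3(BJ)/def2-SVP in the gas phase that comes to 14.8 kcal/mol.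

Then the question of where the count starts. The two partners form a complex on the way in, and from there the same saddle point stands at a barrier in electronic energy above the complex of the two partners at ωB97M-V/def2-TZVP//B3LYP-D3(BJ)/def2-SVP in the gas phase that comes to 7.2 kcal/mol. In free energy the same starting point goes with a barrier in free energy (low modes after Grimme, 1 atm) above the complex of the two partners at ωB97M-V/def2-TZVP//B3LYP-D3(BJ)/def2-SVP in the gas phase that comes to 9.0 kcal/mol. On the distance between the two zeros at the geometry level, counted from the complex of the two partners the barrier in electronic energy at B3LYP-D3(BJ)/def2-SVP in the gas phase is 5.1 kcal/mol higher than counted from the separated molecules. One caution: in a basis of this size each partner borrows the other's basis functions once the two are close, which lowers the complex and the transition state by a few kcal/mol against the separated molecules (basis-set superposition).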